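How high is the barrier of this step, when I see several numbers quoted for one saddle point?

Start with the drawing: `COc1cccc([C@@:2]2(C)[CH:4]=[CH:6][O:3]2)c1>>COc1cccc(/[C:2](C)=[CH:4]/[CH:6]=[O:3])c1`. On the left, C2 carries a methyl group and a phenyl ring with a methoxy group meta to the point of attachment, and C2 is also bonded to O3 and C4. C4 and C6 each carry one hydrogen and share a double bond, and C6 is bonded to O3. The reactant contains a four-membered ring. On the right that ring is open: O3-C2 breaks, O3-C6 rises to a double bond, C4-C2 rises to a double bond, and C6-C4 drops to a single bond.

The step drawn here, read from left to right, is a four-electron ring opening of a 2H-oxete.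

Several questions are open. How high is the saddle point above the reactant? How far does that number move from one kind of energy to the next? From which point does the count start? And where does the step end?

Any energy needs a convention, and we fix it now. Barriers are counted from the reactant at its lowest located minimum; unless something else is named they are given in electronic energy, in the gas phase, at ωB97M-V/def2-TZVP//B3LYP-D3(BJ)/def2-SVP. In the calculation, the step has a barrier of 24.7 kcal/mol in electronic energy above the reactant at its lowest located minimum at ωB97M-V/def2-TZVP//B3LYP-D3(BJ)/def2-SVP in the gas phase.

Now take the kinds of energy one at a time, starting from that bare electronic energy. With the zero-point term, the step has a barrier of 23.5 kcal/mol in electronic energy with zero-point energy above the reactant at its lowest located minimum at ωB97M-V/def2-TZVP//B3LYP-D3(BJ)/def2-SVP in the gas phase. Taken as a shift, going from electronic energy to electronic energy with zero-point energy at B3LYP-D3(BJ)/def2-SVP in the gas phase lowers the barrier, counted from the reactant at its lowest located minimum, by 1.2 kcal/mol.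

Enthalpy is the next kind, and here the step has a barrier of 23.4 kcal/mol in enthalpy above the reactant at its lowest located minimum at ωB97M-V/def2-TZVP//B3LYP-D3(BJ)/def2-SVP in the gas phase. As a shift, going from electronic energy to enthalpy at B3LYP-D3(BJ)/def2-SVP in the gas phase lowers the barrier, counted from the reactant at its lowest located minimum, by 1.3 kcal/mol.

Free energy comes next, with a barrier of 23.7 kcal/mol in free energy (harmonic, 1 atm) above the reactant at its lowest located minimum at ωB97M-V/def2-TZVP//B3LYP-D3(BJ)/def2-SVP in the gas phase. For this kind of energy, going from electronic energy to free energy (harmonic, 1 atm) at B3LYP-D3(BJ)/def2-SVP in the gas phase moves the barrier, counted from the reactant at its lowest located minimum, by 1.0 kcal/mol, which counts as about the same. Change the treatment of the low modes and the step has a barrier of 23.6 kcal/mol in free energy (low modes after Grimme, 1 atm) above the reactant at its lowest located minimum at ωB97M-V/def2-TZVP//B3LYP-D3(BJ)/def2-SVP in the gas phase.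

One choice remains. The standard state of a free energy for dissolved species is a fixed reference concentration, the molar one, in place of the fixed reference pressure used for a gas. On that footing the harmonic treatment gives a barrier of 23.7 kcal/mol in free energy (harmonic, 1 M) above the reactant at its lowest located minimum at ωB97M-V/def2-TZVP//B3LYP-D3(BJ)/def2-SVP in the gas phase. Its shift is also worth stating: going from electronic energy to free energy (harmonic, 1 M) at B3LYP-D3(BJ)/def2-SVP in the gas phase moves the barrier, counted from the reactant at its lowest located minimum, by 1.0 kcal/mol, which counts as about the same. With the low modes treated as before, the step has a barrier of 23.6 kcal/mol in free energy (low modes after Grimme, 1 M) above the reactant at its lowest located minimum at ωB97M-V/def2-TZVP//B3LYP-D3(BJ)/def2-SVP in the gas phase.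

Now the starting point. Everything so far began at the reactant at its lowest located minimum. The path itself starts from a minimum of its own at the reactant end. Counted from that point, the step has a barrier of 24.2 kcal/mol in electronic energy above the minimum at the reactant end of the path at ωB97M-V/def2-TZVP//B3LYP-D3(BJ)/def2-SVP in the gas phase.

Last comes the open ring at the far end of the path. The step has a reaction energy of -23.4 kcal/mol in electronic energy between the minima at the two ends of the path at ωB97M-V/def2-TZVP//B3LYP-D3(BJ)/def2-SVP in the gas phase. The geometry method gives a reaction energy of -29.8 kcal/mol in electronic energy between the minima at the two ends of the path at B3LYP-D3(BJ)/def2-SVP in the gas phase.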